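`C[C@:6]1([CH:7]=O)[CH:2]=[CH:4][CH:8]=[C:9]1C(F)(F)F`

Notes on this one, for later. C6 is a ring carbon with no hydrogen: it carries a methyl group and the formyl group, whose carbon is C7. One ring neighbour of C6, C9, bears the trifluoromethyl group. The other ring neighbour, C2, bears a hydrogen. The ring has five carbons. C4 and C8 lie between C2 and C9, and the double bonds are drawn at C2-C4 and C8-C9. The reaction as drawn: `C[C@:6]1([CH:7]=O)[CH:2]=[CH:4][CH:8]=[C:9]1C(F)(F)F>>C[C:6]1=[C:9](C(F)(F)F)[CH:8]=[CH:4][C@@H:2]1[CH:7]=O`. C7-C2 forms and C7-C6 breaks. In the drawing, C6-C9 and C4-C8 each rise to a double bond, while C2-C4 and C8-C9 each drop to a single bond.

The step drawn here, read from left to right, is a [1,5]-sigmatropic shift of an acyl group around a cyclopentadiene ring.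

Working from the structures alone, the forecaster reasoned that the formyl carbonyl could interact with the ring in a bridging arrangement. It pictured C7 partly bound to both C6 and C2 at the saddle point. That arrangement should help the transition state, and the barrier should come in below that of a formyl shift on an unsubstituted ring. The forecaster argued that C6 would trade its quaternary centre for an alkene carbon conjugated with C9. The step should therefore release energy and its transition state should be early. The forecaster concluded that C7-C6 would change before C7-C2 along the path. It assumed that no other change was involved, so it expected one continuous motion in a single stage with no intermediate.

Time to follow the path. What follows is electronic energy at B3LYP-D3(BJ)/def2-SVP in the gas phase wherever nothing else is named, with each barrier counted from the minimum at the reactant end of the path. For the bonds, the charges are IAO charges and the bond orders are of Wiberg's kind, in the IAO basis.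

Start with C7 and its two ring partners, C2 and C6. 26% into the stretch of the path in which the bonds change, the electronic energy at B3LYP-D3(BJ)/def2-SVP in the gas phase stands at 9.0 kcal/mol above the minimum at the reactant end of the path; C7-C2 is 2.07 Å long (bond order 0.19), C7-C6 is 1.69 Å long (0.71).

Where does the transition state lie? The transition state comes at 40% of the stretch of the path in which the bonds change. The blind forecast that the transition state would be early does not hold: judged by how far the bond changes have come at the transition state, 51% on average (under 40% early, over 60% late), the transition state is central; the per cent of the stretch says where it lies on the way, which is another measure.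

Its height next. The calculation arrives at a barrier of 14.4 kcal/mol in electronic energy above the minimum at the reactant end of the path at ωB97M-V/def2-TZVP//B3LYP-D3(BJ)/def2-SVP in the gas phase. The path's own profile carries a barrier of 14.1 kcal/mol in electronic energy above the minimum at the reactant end of the path at B3LYP-D3(BJ)/def2-SVP in the gas phase. The blind forecast of 22.0 kcal/mol for the barrier in electronic energy above the minimum at the reactant end of the path at B3LYP-D3(BJ)/def2-SVP in the gas phase came out 7.9 kcal/mol too high.

And do C7-C6 and C7-C2 change together or one after the other? C7-C6 reaches half of its change at 38% of the stretch of the path in which the bonds change, and C7-C2 reaches half of its change at 42% of that stretch. The blind forecast that C7-C6 would change before C7-C2 along the path stays open: the calculation does not settle it.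

Beyond the saddle, back to C7-C2 and C7-C6. 50% into the stretch of the path in which the bonds change, the electronic energy at B3LYP-D3(BJ)/def2-SVP in the gas phase stands at 11.0 kcal/mol above the minimum at the reactant end of the path; C7-C2 is 1.73 Å long (bond order 0.67), C7-C6 is 2.04 Å long (0.22). At 50% of that stretch the path is not yet at its end: the energy there lies 10.3 kcal/mol above the minimum at the product end of the path. The calculation finds a reaction energy in electronic energy between the minima at the two ends of the path at B3LYP-D3(BJ)/def2-SVP in the gas phase that comes to 0.7 kcal/mol.

How many stages does the path run through? The blind forecast that the path would run in one stage holds: the path runs in one stage.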